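`O[C@:2]1([CH3:8])C[C@H:4]1[OH:5]`

The ring of reacting atoms at the saddle point has six members, H5, H8, C8, C2, C4 and O5, in the reaction `O[C@:2]1([CH3:8])C[C@H:4]1[OH:5]>>O[C:2](C[CH:4]=[O:5])=[CH2:8].[H][H]`. The bonds that change in this step: a hydrogen-hydrogen bond forms, a carbon-carbon bond breaks, a carbon-hydrogen bond breaks, a hydrogen-oxygen bond breaks, a carbon-carbon single bond becomes a double bond and a carbon-oxygen single bond becomes a double bond; the members of its class, steps that start from one molecule, drawn from two public data sets and recomputed here, share this pattern. In the steps of one class the same bonds change and the same ones share an atom; the members have at most 8 non-hydrogen atoms. The reactant `[CH3:8][C@@:2]1(O)C[C@H:4]1[OH:5]` is a substituted cyclopropane, a diol whose three ring carbons are C2, C4 and an unlabelled methylene carbon. C2 bears a hydroxyl group and the methyl carbon C8, and H8 is one of the three hydrogens on C8. C4 bears one hydrogen and the hydroxyl oxygen O5, and H5 is the hydrogen on O5. C2 and C4 are bonded to each other, and the ring methylene carbon is joined to both, which puts H8 and H5 on groups at opposite ends of the C2-C4 bond. Three bonds break: C8-H8, O5-H5 and C2-C4. H8-H5 forms, and the two hydrogens leave as the dihydrogen molecule `[H][H]`. The other product, `[CH2:8]=[C:2](O)C[CH:4]=[O:5]`, is an open chain. New in it are an enol at C2, with a double bond to the methylene end C8, and an aldehyde at C4, with a double bond to O5. Both barriers count from the minimum at the reactant end of the path, at B3LYP-D3(BJ)/def2-SVP in the gas phase, with geometries and harmonic frequencies of that level; in this class one molecule passes through the saddle point. The energy that vibrations keep at absolute zero, the zero-point energy, differs between starting point and saddle point: that difference is added to the electronic barrier. The electronic barrier of this step, 55.8 kcal/mol, becomes 50.0 kcal/mol with zero-point energy: the correction amounts to -5.8 kcal/mol. In the 41 steps counted for this class the median correction is -7.3 kcal/mol, four in five from -8.4 kcal/mol to -6.2 kcal/mol; this step's correction lies over that range. To estimate a further step of this class, take 7.3 kcal/mol off its electronic barrier and expect to be within 1.1 kcal/mol, as for at least four in five counted steps. The rule's answer for this step is 48.5 kcal/mol, the calculated barrier 50.0 kcal/mol; they part by 1.5 kcal/mol: outside the margin. This step's electronic barrier is better taken from ωB97M-V/def2-TZVP, which on the same geometries gives 66.1 kcal/mol.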